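Two molecules stand at the start, the azide `Fc1cccc([N:6]=[N+:9]=[N-:7])c1` and the alkene `C[C:1](CC#N)=[CH2:3]`. In the azide, N6 carries the fluorophenyl ring, N9 is the middle nitrogen with the formal positive charge, and N7 is the bare terminal nitrogen with the formal negative charge. In the alkene, C1 carries a methyl group and a cyanomethyl group, while C3 is the unsubstituted methylene end. The cyano group sits one methylene away from C1. As drawn, the cyano group and the fluorine stay untouched.

Which atoms can pair up? The two outer nitrogens, N6 and N7, each need one of the two alkene carbons, and that leaves two ways to join them. One is `Fc1cccc([N:6]=[N+:9]=[N-:7])c1.C[C:1](CC#N)=[CH2:3]>>C[C@:1]1(CC#N)[N:6](c2cccc(F)c2)[N:9]=[N:7][CH2:3]1`, where N6-C1 and N7-C3 form: this is the substituted carbon at substituted nitrogen path. The other is `Fc1cccc([N:6]=[N+:9]=[N-:7])c1.C[C:1](CC#N)=[CH2:3]>>C[C@@:1]1(CC#N)[N:7]=[N:9][N:6](c2cccc(F)c2)[CH2:3]1`, where N6-C3 and N7-C1 form: this is the substituted carbon at terminal nitrogen path. Two bonds form on each path, and N9 takes no new partner. On each path, the double bond between C1 and C3 drops to a single bond, and N6-N9 drops to a single bond as well.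

What do the two products look like? Each is a ring of five atoms, three nitrogens and two carbons, with a double bond between two of the nitrogens. On the substituted carbon at substituted nitrogen path, the fluorophenyl ring and the two groups of C1 stand on neighbouring ring atoms, N6 and C1. On the substituted carbon at terminal nitrogen path, C3 lies between N6 and C1.

That leaves the open questions. What do the two saddle points look like, how high does each stand, and can the two be told apart?

Take the pairing of N6 with C1 and ask for the lengths of its two new bonds. The optimised structure has N6-C1 at 2.21 Å and N7-C3 at 2.05 Å at the transition state of the substituted carbon at substituted nitrogen path. To turn lengths into progress, a measure of bonding is needed: the bond orders are of Wiberg's kind, in the IAO basis, at B3LYP-D3(BJ)/def2-SVP. On that measure, N6-C1 stands at 31% of its change in bond order at the transition state of the substituted carbon at substituted nitrogen path, and N7-C3 stands at 42% of its change in bond order.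

Now the pairing of N6 with C3. The calculation has N6-C3 at 2.13 Å and N7-C1 at 2.14 Å at the transition state of the substituted carbon at terminal nitrogen path. On the same measure, N6-C3 stands at 35% of its change in bond order, and N7-C1 stands at 36% of its change in bond order.

How high does each saddle point stand? Energies enter here, and unless something else is named, an energy here is an electronic energy at ωB97M-V/def2-TZVP on geometries from B3LYP-D3(BJ)/def2-SVP in the gas phase and a barrier is counted from the separated molecules. Computed side by side, the barrier in electronic energy above the separated molecules at ωB97M-V/def2-TZVP//B3LYP-D3(BJ)/def2-SVP in the gas phase on the substituted carbon at terminal nitrogen path, 19.4 kcal/mol, and that on the substituted carbon at substituted nitrogen path, 18.9 kcal/mol, are about the same. Put as a single gap, the barrier in electronic energy above the separated molecules at ωB97M-V/def2-TZVP//B3LYP-D3(BJ)/def2-SVP in the gas phase of the substituted carbon at substituted nitrogen path and that of the substituted carbon at terminal nitrogen path lie 0.5 kcal/mol apart, which counts as about the same.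

Does that gap single out one path? The substituted carbon at substituted nitrogen path and the substituted carbon at terminal nitrogen path lie too close to name a winner.

Where on the way from the two molecules to the ring do the saddle points stand? The transition state is early in both paths.

How do the two new bonds compare within each structure? For the pairing of N6 with C1, N7-C3 at the transition state of the substituted carbon at substituted nitrogen path, 2.05 Å, is shorter than N6-C1, 2.21 Å. For the pairing of N6 with C3, N6-C3 at the transition state of the substituted carbon at terminal nitrogen path, 2.13 Å, and N7-C1, 2.14 Å, are about the same.

And the two rings, once closed? In the calculation, the reaction energy in electronic energy between the separate, relaxed molecules of the two sides at ωB97M-V/def2-TZVP//B3LYP-D3(BJ)/def2-SVP in the gas phase on the substituted carbon at terminal nitrogen path, -32.3 kcal/mol, is lower than that on the substituted carbon at substituted nitrogen path, -28.2 kcal/mol.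

The two barriers can also be read at the level used for the geometries, where the barrier in electronic energy above the separated molecules at B3LYP-D3(BJ)/def2-SVP in the gas phase on the substituted carbon at terminal nitrogen path, 13.1 kcal/mol, and that on the substituted carbon at substituted nitrogen path, 12.3 kcal/mol, are about the same.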